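As drawn, the reactant `N#Cc1ccc([C@@H:4]2[CH:3]=[CH:7][CH2:1][C:5](=O)[O:2]2)cc1` is a six-membered unsaturated lactone. C4 carries the aryl ring with its cyano group and is bonded to the ring oxygen O2. C5 is the carbonyl carbon of the lactone and sits between O2 and the methylene carbon C1. The ring double bond joins C3 and C7, with C3 next to C4 and C7 next to C1. The products are the aryl diene `[CH2:1]=[CH:7]/[CH:3]=[CH:4]\c1ccc(C#N)cc1` and carbon dioxide, `O=[C:5]=[O:2]`. Two ring bonds must go: C1-C5 breaks and C4-O2 breaks. In the drawn structures C1-C7 rises to a double bond, C3-C4 rises to a double bond, C7-C3 drops to a single bond, and O2-C5 rises to a double bond.

A forecaster who saw only the structures reasoned about the two breaking bonds separately. The forecaster argued that stretching C4-O2 would put partial positive character on a benzylic carbon, which the aryl ring could spread out. It reasoned that C1-C5 would enjoy no comparable help, so C4-O2 was expected to change before C1-C5. The forecaster thought that the cyano group would weaken this benzylic assistance somewhat. The forecaster pictured six electrons moving around the ring in a single passage, so that no intermediate should appear. The forecaster judged that carbon dioxide and a conjugated diene would give a large driving force, and it reasoned that the transition state should therefore be early. For the barrier, the forecaster assumed that the cyclic electron shift and the conjugative help would keep the cost down.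

Following the path requires two conventions: the level is B3LYP-D3(BJ)/def2-SVP in the gas phase and the energies are given in electronic energy, unless something else is named; a barrier is counted from the minimum at the reactant end of the path. For the bonds, the bond orders are of Wiberg's kind, in the IAO basis.

The place to look on the way up is the pair of breaking bonds at C4 and at C5: 26% into the stretch of the path in which the bonds change, the electronic energy at B3LYP-D3(BJ)/def2-SVP in the gas phase stands at 25.5 kcal/mol above the minimum at the reactant end of the path; C1-C5 is 1.55 Å long (bond order 0.91), C4-O2 is 1.91 Å long (0.63). What to look at next is the top of the profile. The climb in the calculation amounts to a barrier of 38.1 kcal/mol in electronic energy above the minimum at the reactant end of the path at B3LYP-D3(BJ)/def2-SVP in the gas phase. A single-point energy on the same geometries yields a barrier of 46.1 kcal/mol in electronic energy above the minimum at the reactant end of the path at ωB97M-V/def2-TZVP//B3LYP-D3(BJ)/def2-SVP in the gas phase. On the height of the barrier, the blind forecast of 33.0 kcal/mol for the barrier in electronic energy above the minimum at the reactant end of the path at B3LYP-D3(BJ)/def2-SVP in the gas phase was 5.1 kcal/mol too low.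

Where on the path does the top stand? In the computed profile, the transition state lies at 56% of the stretch of the path in which the bonds change. The blind forecast that the transition state would be early does not hold: judged by how far the bond changes have come, the transition state is central.

Do the two ring bonds change together or one after the other? Each bond has its own midpoint: C4-O2 is half changed at 41% of the stretch of the path in which the bonds change, and C1-C5 is half changed at 63% of that stretch. Turning to the sequence: the blind forecast that C4-O2 would change before C1-C5 along the path holds: along the path C4-O2 changes before C1-C5. As regards the form of the profile, the forecast that the path would run in one stage holds: the path has a single stage.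

It remains to see where carbon dioxide stands relative to the diene carbons near the product end: 98% into the stretch of the path in which the bonds change, the electronic energy at B3LYP-D3(BJ)/def2-SVP in the gas phase stands at 17.3 kcal/mol above the minimum at the reactant end of the path; C1-C5 is 2.34 Å long (bond order 0.09), C4-O2 is 2.49 Å long (0.02).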